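What does it cost to stitch these two molecules into one ring? Start with the reaction as drawn: `FC(F)(F)[C:5]#[N+:6][S-:8].COc1ccc(S(=O)(=O)[C:2]#[N:7])cc1>>COc1ccc(S(=O)(=O)[c:2]2[s:8][n:6][c:5](C(F)(F)F)[n:7]2)cc1`. As drawn, from left to right, this step is a 1,3-dipolar cycloaddition of a nitrile sulfide to a cyano group. Partner A is `FC(F)(F)[C:5]#[N+:6][S-:8]`, which bears C5, N6 and S8, and partner B is `COc1ccc(S(=O)(=O)[C:2]#[N:7])cc1`, which bears C2 and N7.

Now read the structures. In partner A, C5 carries the trifluoromethyl group and is joined to N6, which is joined to S8. In partner B, C2 carries the sulfonyl group and is joined to N7. Two bonds form: C5-N7 and S8-C2. No bond breaks as drawn. C5-N6 and N7-C2 are each drawn as a triple bond on the left, and their atoms are still bonded in the ring on the right. That leaves you with several open questions. How long are the new bonds at the saddle point? How far has each come? Which partner gives electrons, and what does each partner pay to bend?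

Take the geometry. The saddle point shows 2.29 Å for C5-N7 and 2.60 Å for S8-C2 at the transition state. For comparison, the product has a C5-N7 distance of 1.37 Å at the product end of the path and an S8-C2 distance of 1.74 Å. Bond orders are Wiberg bond orders in the IAO basis and charges are IAO charges, at B3LYP-D3(BJ)/def2-SVP. How far have the two bonds come? C5-N7 has made 13% of its change in bond order at the transition state, and S8-C2 has made 18% of its change in bond order. S8-C2 and C5-N7 are about equally far along at the transition state. What about the two drawn triple bonds? There you find C5-N6 with a bond order of 2.28 at the transition state and N7-C2 with a bond order of 2.66. Where does this point lie on the path? The path has a single stage, and the saddle point is early.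

Which way does charge move? In the calculation, partner A has given up 0.13 e of charge at the transition state, and partner B has taken up 0.13 e of charge at the transition state. The orbitals give a second view: the gap from the HOMO of partner B to the LUMO of partner A at B3LYP-D3(BJ)/def2-SVP, 5.6 eV, is larger than the gap from the HOMO of partner A to the LUMO of partner B at B3LYP-D3(BJ)/def2-SVP, 5.0 eV.

Now for energies. Note that what follows is electronic energy at ωB97M-V/def2-TZVP on geometries from B3LYP-D3(BJ)/def2-SVP in the gas phase, with each barrier counted from the complex of the two partners, wherever nothing else is named. What does the bending cost? The electronic distortion energy of partner B at B3LYP-D3(BJ)/def2-SVP in the gas phase, 4.2 kcal/mol, is smaller than that of partner A, 9.8 kcal/mol. Next comes an electronic interaction energy of -16.6 kcal/mol between the two distorted partners at the transition state at B3LYP-D3(BJ)/def2-SVP in the gas phase.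

So how high is the pass? The calculation gives a 5.9 kcal/mol barrier at ωB97M-V/def2-TZVP//B3LYP-D3(BJ)/def2-SVP in the gas phase, in electronic energy, above the complex of the two partners. And where does the step end? It closes with a -69.0 kcal/mol reaction energy at ωB97M-V/def2-TZVP//B3LYP-D3(BJ)/def2-SVP in the gas phase, in electronic energy, between the minima at the two ends of the path.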